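In the reaction as drawn, `Cl[C:1]1=[CH:8]CC[CH:2]=[CH:9]1.CC[C:3]#[C:4]C(=O)C(F)(F)F>>CC[C:3]1=[C:4](C(=O)C(F)(F)F)[C@H:2]2CC[C@@H:8]1[C:1](Cl)=[CH:9]2`, chlorine sits on C1, one of the two inner carbons of the four-carbon diene unit C8, C1, C9, C2 in the six-membered ring of `Cl[C:1]1=[CH:8]CC[CH:2]=[CH:9]1`. C9, the other inner carbon, bears a hydrogen. The two ends of the unit, C8 and C2, each bear one hydrogen and are linked through two methylene groups. In `CC[C:3]#[C:4]C(=O)C(F)(F)F` the triple bond C3-C4 has an ethyl group on C3 and a trifluoromethyl ketone group on C4.

Two bonds form: C8-C3 and C2-C4. C8-C1 and C9-C2 drop to single bonds, C1-C9 rises to a double bond, and C3-C4 drops to a double bond. The product `CC[C:3]1=[C:4](C(=O)C(F)(F)F)[C@@H:2]2[CH:9]=[C:1](Cl)[C@H:8]1CC2` is bicyclic, with C2 and C8 joined by three two-carbon bridges. As drawn, from left to right, this step is a Diels-Alder reaction with an alkyne as the dienophile. Turning an acyl group about its bond to the alkyne carbon can give more than one saddle point, and this record holds one, so its barrier is not shown to be the lowest; a check of eight reactions of amide, aldehyde, trifluoromethyl ketone and diester alkynes (b3lyp-d3bj with def2-svp, up to five starts each) found two to four, the two lowest about the same in height on six, close on two.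

The saddle point and the minima on both sides were optimised at B3LYP-D3(BJ)/def2-SVP, and every other level here is a single point on those structures. At the saddle point the reacting atoms form a ring of six atoms. How high is the barrier to this step, and how far does that number differ from level to level?

Here the level is B3LYP-D3(BJ)/def2-SVP in the gas phase, energies are told in electronic energy and a barrier is measured from the separated molecules, save where something else is named. Two other levels are on hand, taken here in a fixed order: first a change of basis set alone, then a second functional on that new basis set. Take the change of basis set. Set against B3LYP-D3(BJ)/def2-SVP, B3LYP-D3(BJ)/6-31G(d)//B3LYP-D3(BJ)/def2-SVP moves the barrier, counted from the separated molecules, by 0.2 kcal/mol: the two values count as about the same; both barriers are in electronic energy in the gas phase. Now the second functional. Set against B3LYP-D3(BJ)/def2-SVP, M06-2X/6-31G(d)//B3LYP-D3(BJ)/def2-SVP raises the barrier, counted from the separated molecules, by 6.0 kcal/mol; both barriers are in electronic energy in the gas phase.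

What, then, are the barriers themselves? Keeping the structures of the saddle point and of the minima on both sides as B3LYP-D3(BJ)/def2-SVP gave them, the barrier in electronic energy above the separated molecules in the gas phase is 5.1 kcal/mol at B3LYP-D3(BJ)/def2-SVP, 4.9 kcal/mol at B3LYP-D3(BJ)/6-31G(d) and 11.1 kcal/mol at M06-2X/6-31G(d).

There remains the energy of the whole step, from the two reactants to the bicyclic product. For this step the calculation gives a reaction energy of -57.5 kcal/mol at B3LYP-D3(BJ)/def2-SVP in the gas phase, in electronic energy, between the separate, relaxed molecules of the two sides. Beside it stands a reaction energy of -57.5 kcal/mol at B3LYP-D3(BJ)/6-31G(d)//B3LYP-D3(BJ)/def2-SVP in the gas phase, in electronic energy, between the separate, relaxed molecules of the two sides. The remaining entry is a reaction energy of -59.4 kcal/mol at M06-2X/6-31G(d)//B3LYP-D3(BJ)/def2-SVP in the gas phase, in electronic energy, between the separate, relaxed molecules of the two sides.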